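`C/[N+:7]([CH2-:8])=[CH:4]/c1ccc(F)cc1.C[CH:5]=[CH2:1]`

Five atoms form the ring in which the bonds change: C4, N7 and C8 of one partner, C5 and C1 of the other. The reaction as drawn is `C/[N+:7]([CH2-:8])=[CH:4]/c1ccc(F)cc1.C[CH:5]=[CH2:1]>>C[N:7]1[CH2:8][CH2:1][C@@H:5](C)[C@H:4]1c1ccc(F)cc1`. As drawn, from left to right, this step is a 1,3-dipolar cycloaddition of an azomethine ylide to an alkene. In the azomethine ylide `C/[N+:7]([CH2-:8])=[CH:4]/c1ccc(F)cc1`, N7 carries the positive formal charge and a methyl group, and it is double-bonded to C4, which bears the fluorophenyl ring. C8 is a methylene end with the negative formal charge, singly bonded to N7. In the alkene `C[CH:5]=[CH2:1]`, C5 bears a methyl group and C1 is the terminal methylene end, joined to C5 by the double bond. C4 and C8 are the two ends of the three-atom chain through N7, and C5 and C1 are the two ends of the double bond. C4 meets C5 and C8 meets C1. Two bonds form, C4-C5 and C8-C1. C5-C1 drops to a single bond, and C4-N7 drops to a single bond as well. The drawn product `C[N:7]1[CH2:8][CH2:1][C@@H:5](C)[C@H:4]1c1ccc(F)cc1` holds a five-membered ring of N7, C8, C1, C5 and C4, with the methyl group on C5, the fluorophenyl ring on C4 and a methyl group on N7. The fluorophenyl ring and both methyl groups stand outside that ring. The transition state of this path is exo.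

The setting, unless another is named: electronic energy, B3LYP-D3(BJ)/def2-SVP, the gas phase, with a barrier measured from the complex of the two partners. Throughout, by bond order is meant the Wiberg bond order in the IAO basis. The atoms to watch are C4 and C5 on one side, C8 and C1 on the other. For these two pairs, at 25% of the stretch of the path in which the bonds change, the electronic energy at B3LYP-D3(BJ)/def2-SVP in the gas phase is 5.3 kcal/mol above the complex of the two partners, with C4-C5 at 2.69 Å (bond order 0.16), C8-C1 at 2.38 Å (0.24). Where does the transition state lie on the path? 31% of the stretch of the path in which the bonds change lies before the transition state. How high does it stand? The calculation gives a 5.7 kcal/mol barrier in electronic energy above the complex of the two partners at B3LYP-D3(BJ)/def2-SVP in the gas phase. Beside it stands a 7.7 kcal/mol barrier in electronic energy above the complex of the two partners at ωB97M-V/def2-TZVP//B3LYP-D3(BJ)/def2-SVP in the gas phase. How far have the forming bonds come at the transition state, and is it early or late? At the transition state the two forming bonds stand, on average, at 26% of their change in bond order; under 40% counts as early and over 60% as late, so it is early; the per cent of the stretch measures something else, the place on the way. The path has a single stage. For C4-C5 and C8-C1 once more, at 97% of the stretch of the path in which the bonds change, the electronic energy at B3LYP-D3(BJ)/def2-SVP in the gas phase is 41.0 kcal/mol below the complex of the two partners, with C4-C5 at 1.80 Å (bond order 0.86), C8-C1 at 1.55 Å (0.98). The path goes on beyond the point at 97% of that stretch: the energy there is still 16.3 kcal/mol above the minimum at the product end of the path. The step has a -57.3 kcal/mol reaction energy in electronic energy between the minima at the two ends of the path at B3LYP-D3(BJ)/def2-SVP in the gas phase. For steps of this kind the more reliable ωB97M-V/def2-TZVP puts the reaction energy about 9 kcal/mol lower than B3LYP-D3(BJ)/def2-SVP does, which would make it about -66 kcal/mol for this step.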